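Problem. Take the reaction `[H]/[C-:3]=[N+:2](\N)C=O.[CH4:7]>>N[N:2](C=O)[CH2:3][CH3:7]`, in which the carbon C3 of `[H]/[C-]=[N+](\N)C=O` meets methane and gives `CCN(N)C=O`. How high is the barrier, and what is the reaction energy? The RGD1 data set gives the saddle point and the energies: electronic energies at B3LYP-D3/TZVP in the gas phase, each side as the set optimised it, each molecule on its own. Ours, on the set's geometries, are the bond orders (Wiberg, IAO basis) and the IAO charges, at B3LYP-D3(BJ)/def2-SVP. The set assigned the saddle point to this reaction with a trained classifier, and it reports no path followed from it at a DFT level.

Solution. What has to be known at the outset is which bonds change, and the drawn structures answer that. In the reactant C3 carries a formal negative charge beside a positively charged N2, and it bears one hydrogen. In the product C3 holds both the former H7 and the methyl carbon C7. So C3-H7 forms, C3-C7 forms and C7-H7 breaks. The three reacting atoms C3, H7 and C7 make a ring of three atoms at the transition state.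

What would a solver guess for the height? The forecaster reasoned that donation from the lone pair on N2 should make C3 a weaker electrophile and so raise the barrier. It thought that methane should be a poor partner because its bond to hydrogen is strong and nonpolar. The forecaster argued that the stabilisation should be limited, since only one nitrogen donates and the formyl group would compete for its lone pair. It also expected a product much lower in energy to keep the barrier in a middle range. For the geometry, the forecaster pictured H7 close to C3, with a distance that should be only moderately beyond a normal bond. It expected C3-C7 to be still long.

Now the energies. For the climb the data set has a barrier of 18.2 kcal/mol above the separate reactants. The blind forecast of 27.0 kcal/mol for the barrier was 8.8 kcal/mol too high. What does the product side say? There the calculation finds a reaction energy of -62.6 kcal/mol. The back reaction faces a reverse barrier above the product that comes to 80.7 kcal/mol.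

How do the three atoms stand at the saddle point? The optimised structure has C3-H7 at 1.22 Å and C3-C7 at 2.21 Å and C7-H7 at 1.37 Å at the transition state. On the bond to hydrogen: the forecast of 1.25 Å for C3-H7 was 0.03 Å too long, which counts as a hit. The forecast of 2.20 Å for C3-C7 was 0.01 Å too short, which counts as a hit.

In short: a barrier of 18.2 kcal/mol above the separate reactants at B3LYP-D3/TZVP; a reaction energy of -62.6 kcal/mol at B3LYP-D3/TZVP.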